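`C[N:4]1C[C@H:8]1C#N`

Take two bonds, N4-H8 and C8-H8, and find them in this step: `C[N:4]1C[C@H:8]1C#N>>C[NH+:4]1C[C-:8]1C#N`. This step is classed by the bonds that change in it: a hydrogen-nitrogen bond forms and a carbon-hydrogen bond breaks; the other members are steps that start from one molecule, taken from two public data sets and computed anew, that share this pattern. In the steps of one class the same bonds change and the same ones share an atom; the members have at most 9 non-hydrogen atoms.

What are you looking at on the left? You see a neutral, saturated three-membered ring of one nitrogen and two carbons. The nitrogen, N4, carries a methyl group. Its neighbour in the ring, C8, carries a cyano group and the hydrogen H8, and the third ring atom is a methylene carbon. The four groups on C8 are all different, and the drawing fixes its configuration. Where does H8 have to go? It goes to N4, the atom directly bonded to C8: C8-H8 breaks and the new bond N4-H8 forms. You can trace this as a shift of one hydrogen between two neighbouring ring atoms, with no partner molecule involved. And what is new on the right? N4 now bears the former H8 and a formal positive charge, with four bonds around it. C8 has lost its hydrogen and bears a formal negative charge, right next to that positive nitrogen, with the cyano group attached to the charged carbon. The two formal charges cancel, and the product as drawn has no net charge.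

Geometries from B3LYP-D3(BJ)/def2-SVP; on them electronic energies in the gas phase, barriers from the minimum at the reactant end of the path. This step's barrier reads 73.5 kcal/mol at B3LYP-D3(BJ)/def2-SVP and 73.2 kcal/mol at ωB97M-V/def2-TZVP, a move by -0.3 kcal/mol. Eight of ten of the 223 steps of its class computed alike show a move between -2.2 kcal/mol and +1.9 kcal/mol, with a median of -0.8 kcal/mol: this step lies inside that span. Here the allowance outweighs the class's median move, -0.8 kcal/mol; what carries over to a next step computed alike is the barrier at B3LYP-D3(BJ)/def2-SVP plus the class's median, with an allowance of 2.7 kcal/mol, as an estimate of the barrier at ωB97M-V/def2-TZVP: in the class itself that held for eight of ten or more of the steps. With nothing added this step's barriers at B3LYP-D3(BJ)/def2-SVP and at ωB97M-V/def2-TZVP lie 0.3 kcal/mol apart; the sum with the median, 72.7 kcal/mol, is 0.5 kcal/mol off, within the allowance; here the barrier at B3LYP-D3(BJ)/def2-SVP taken as it is lies nearer than the sum. This step belongs to the 223 steps counted.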